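`[Pd+:1](<-[P:5](C)(C)C)([c:3]1nn(cn1)-c1ccc(cc1F)N1C[C@H](CNC(C)=O)OC1=O)<-[OH:4][B-:2]([c:6]1ccc(F)cc1)(O)O`

Some things stay put. Pd1 keeps C3 of the triazole ring from start to end. The fluorinated ring on that triazole stays as it is, and so do its five-membered oxazolidinone ring and the acetamide side chain. O4 stays on both Pd1 and B2. Here is the step: `[Pd+:1](<-[P:5](C)(C)C)([c:3]1nn(cn1)-c1ccc(cc1F)N1C[C@H](CNC(C)=O)OC1=O)<-[OH:4][B-:2]([c:6]1ccc(F)cc1)(O)O>>[Pd:1]([c:6]1ccc(cc1)F)(<-[OH:4][B:2](O)O)([c:3]1nn(-c2ccc(cc2F)N2C(O[C@@H](CNC(=O)C)C2)=O)cn1)<-[P:5](C)(C)C`

The drawing shows a transmetalation from a bound boronate. I need one line on method first. The structures and energies are those of OrbMol v2 (a neural network potential). Now I read the metal. Pd1 holds C3, O4 and P5, and it carries a positive charge. The phosphine is trimethylphosphine, bound through P5. Now I read boron. B2 holds three oxygens and C6 of a fluorophenyl ring, and it carries a negative charge. At the start C6 is bound to B2 and already reaches the fourth site on Pd1. C6 leaves B2 for Pd1. At the end both centres are neutral, and B2 holds only its three oxygens. This is one step of the cycle, from a complex treated as formed.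

The forecaster saw only the drawing. It took the start for a tight ion pair inside one molecule, with C6 already leaning into the open site opposite P5, and it counted much of the reorganisation as paid. It pictured a slide of the aryl group from B2 to Pd1 through a three-centred arrangement, and a cationic metal beside an electron-rich borate promised an easy shift. The main opposing factor it named was the strongly donating phosphine opposite the new bond, which weakened that bond somewhat. It placed the saddle point early to central, with the forming bond nearly made and the breaking bond only partly stretched. For the end it saw a neutral palladium diorganyl holding boric acid through O4, with the internal charge separation gone, a strong gain in the gas phase. It took back part of that gain, because neutral boric acid was a poor donor and the dative link from O4 turned weak.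

Now I walk the path. Around Pd1, C6 faces P5 and O4 faces C3 at the transition state. Pd1-C6 passes from 2.36 Å through 2.13 Å in the transition structure to 2.04 Å. Did the forecast place the forming bond well? For the forming bond at the transition state the guess stood at 2.23 Å, 0.10 Å too long. C6-B2 runs from 1.65 Å before the step to 2.03 Å in the transition state. Did the forecast stretch the breaking bond far enough? For the breaking bond at the transition state the guess came to 1.87 Å, 0.16 Å too short. The angle Pd1-C6-B2 passes from 85° before the step to 78° at the saddle. Before the step the total of the angles between the oxygens at B2 is 328°, at the transition state 343°, after the step 360°. Pd1-O4 passes from 2.11 Å before the step to 2.13 Å at the saddle point. At the saddle point Pd1-P5 comes to 2.29 Å; it is 2.22 Å before the step and 2.35 Å after the step. At the transition state the angle C3-Pd1-O4 comes to 171°; it is 174° before the step and 177° after the step.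

Now the energies. The potential imitates ωB97M-V with def2-TZVPD. I keep one convention. Numbers mean gas-phase electronic energy, counted from the first minimum, except where stated. The path climbs to a saddle point 11.1 kcal/mol above the start in electronic energy, and the thermal correction gives a free energy barrier of 10.8 kcal/mol at 298 K (low modes treated after Grimme). The path was followed from a single initial conformer. The guess of 10.0 kcal/mol for the barrier in electronic energy turned out 1.1 kcal/mol too low. Does the step run as far downhill as forecast? Counted from the start, the final form is 6.7 kcal/mol lower in electronic energy. In free energy at 298 K the end lies at -6.8 kcal/mol against the start. The same saddle point costs 17.8 kcal/mol in electronic energy for the reverse step. On the end minus the start in electronic energy the forecaster named -18.0 kcal/mol, which is 11.3 kcal/mol too low.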